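`CC[C:4]([C:1](C)=[CH2:6])=[CH2:5].[CH2:2]=[O:3]`

Two new bonds have to be made here: C5-C2 forms between a methylene end of the diene and the carbon of formaldehyde, and C6-O3 forms between the other methylene end and the oxygen. Nothing is broken outright. In the diene `CC[C:4]([C:1](C)=[CH2:6])=[CH2:5]`, C5-C4 drops to a single bond and C1-C6 drops to a single bond, while the central C4-C1 rises to a double bond. In `[CH2:2]=[O:3]`, C2-O3 drops to a single bond. What comes out is `CC[C:4]1=[C:1](C)[CH2:6][O:3][CH2:2][CH2:5]1`, a six-membered ring holding one oxygen, with the ethyl group on C4 and the methyl group on C1, the two carbons of the new ring double bond.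

The whole change is written as one step, `CC[C:4]([C:1](C)=[CH2:6])=[CH2:5].[CH2:2]=[O:3]>>CC[C:4]1=[C:1](C)[CH2:6][O:3][CH2:2][CH2:5]1`. The saddle point and the minima on both sides were optimised at B3LYP-D3(BJ)/def2-SVP in the gas phase, and every other level named below is a single point on those structures.

As a synthetic chemist I want to know what a quoted barrier is worth. How high is the climb for this ring closure? And how far apart do the numbers lie when the same structures are handed to other levels?

A word on conventions: unless something else is named, an energy here is an electronic energy at B3LYP-D3(BJ)/def2-SVP in the gas phase, and a barrier is counted from the separated molecules. For the geometry's own level the calculation finds a barrier of 16.7 kcal/mol in electronic energy above the separated molecules at B3LYP-D3(BJ)/def2-SVP in the gas phase. The next level in line yields a barrier of 21.0 kcal/mol in electronic energy above the separated molecules at B3LYP/6-31G(d)//B3LYP-D3(BJ)/def2-SVP in the gas phase. Then comes a barrier of 14.6 kcal/mol in electronic energy above the separated molecules at PBE0-D3(BJ)/def2-SVP//B3LYP-D3(BJ)/def2-SVP in the gas phase. The two remaining levels share a name and differ in basis set. One of them returns a barrier of 21.9 kcal/mol in electronic energy above the separated molecules at M06-2X/6-311+G(d,p)//B3LYP-D3(BJ)/def2-SVP in the gas phase. The other returns a barrier of 22.9 kcal/mol in electronic energy above the separated molecules at M06-2X/def2-TZVP//B3LYP-D3(BJ)/def2-SVP in the gas phase.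

What does the step give back once the ring is closed? At the geometry's own level the computed answer is a reaction energy of -33.2 kcal/mol in electronic energy between the separate, relaxed molecules of the two sides at B3LYP-D3(BJ)/def2-SVP in the gas phase. In the same order of levels, there is a reaction energy of -29.2 kcal/mol in electronic energy between the separate, relaxed molecules of the two sides at B3LYP/6-31G(d)//B3LYP-D3(BJ)/def2-SVP in the gas phase. Next stands a reaction energy of -42.1 kcal/mol in electronic energy between the separate, relaxed molecules of the two sides at PBE0-D3(BJ)/def2-SVP//B3LYP-D3(BJ)/def2-SVP in the gas phase. After that comes a reaction energy of -33.4 kcal/mol in electronic energy between the separate, relaxed molecules of the two sides at M06-2X/6-311+G(d,p)//B3LYP-D3(BJ)/def2-SVP in the gas phase. The list ends with a reaction energy of -33.0 kcal/mol in electronic energy between the separate, relaxed molecules of the two sides at M06-2X/def2-TZVP//B3LYP-D3(BJ)/def2-SVP in the gas phase.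

Now the shifts in the barrier, level by level. Set against B3LYP-D3(BJ)/def2-SVP, B3LYP/6-31G(d)//B3LYP-D3(BJ)/def2-SVP raises the barrier, counted from the separated molecules, by 4.3 kcal/mol, both in electronic energy in the gas phase. Set against B3LYP-D3(BJ)/def2-SVP, PBE0-D3(BJ)/def2-SVP//B3LYP-D3(BJ)/def2-SVP lowers the barrier, counted from the separated molecules, by 2.1 kcal/mol, both in electronic energy in the gas phase. Set against B3LYP-D3(BJ)/def2-SVP, M06-2X/6-311+G(d,p)//B3LYP-D3(BJ)/def2-SVP raises the barrier, counted from the separated molecules, by 5.2 kcal/mol, both in electronic energy in the gas phase. Set against B3LYP-D3(BJ)/def2-SVP, M06-2X/def2-TZVP//B3LYP-D3(BJ)/def2-SVP raises the barrier, counted from the separated molecules, by 6.2 kcal/mol, both in electronic energy in the gas phase.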